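`C#C[C:1](=O)/[C:9](=[CH:5]\C)[NH2:7]`

I start with the ring. Three atoms carry everything here: C1, C5 and C9. C1 is the carbonyl carbon, and it also holds the ethynyl group. C9 is the alkene carbon that bears the amino nitrogen N7. C5 is the other alkene carbon, with a methyl group and one hydrogen on it.

The reactant is `C#C[C:1](=O)/[C:9](=[CH:5]\C)[NH2:7]`. The product is `C#C[C:1](=O)[CH:5](C)[C-:9]=[NH2+:7]`. I read the two drawings side by side. In the reactant C1 is attached to C9. In the product C1 is attached to C5. So the acyl group moves from one alkene carbon to its neighbour. C1-C5 forms. C1-C9 breaks. C9 and C5 stay joined throughout, and that closes the ring of three atoms at the saddle point.

I check the rest of the drawing. C9-C5 drops to a single bond. C9-N7 rises to a double bond. In the product C9 carries a formal negative charge and N7 a formal positive one. C9 now has two neighbours only, C5 and N7. The carbonyl oxygen, the alkyne and the methyl group keep their places.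

Now my questions. How long are C1-C5 and C1-C9 at a point in the opening part of the stretch? Where does the transition state lie? How high is the barrier? Where do the atoms and the energy stand when the bond changes are done?

Two conventions, then I go. On energies: unless something else is named, an energy here is an electronic energy at B3LYP-D3(BJ)/def2-SVP in the gas phase, and a barrier is counted from the minimum at the reactant end of the path. On bonding: by bond order is meant the Wiberg bond order in the IAO basis.

I enter the path from the reactant end. I keep my eye on the gap between C1 and C5, and on the bond that still ties C1 to C9. The calculation gives this much: 24% into the stretch of the path in which the bonds change, the electronic energy at B3LYP-D3(BJ)/def2-SVP in the gas phase stands at 36.8 kcal/mol above the minimum at the reactant end of the path; C1-C5 is 2.09 Å long (bond order 0.19), C1-C9 is 1.55 Å long (0.94).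

Next I want the top. I ask where it sits on the stretch. According to the calculation, the transition state lies at 60% of the stretch of the path in which the bonds change. I note the verdict on its position too: judged by how far the bond changes have come, the transition state is central.

How high is that top? The calculation gives a barrier in electronic energy above the minimum at the reactant end of the path at B3LYP-D3(BJ)/def2-SVP in the gas phase that comes to 56.2 kcal/mol. On the same geometries, a second treatment of the energy gives a barrier in electronic energy above the minimum at the reactant end of the path at ωB97M-V/def2-TZVP//B3LYP-D3(BJ)/def2-SVP in the gas phase that comes to 55.8 kcal/mol.

Is there any stop on the way over? The calculation says that the path runs in one stage.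

Now the two bonds of the moving acyl group, each taken by itself. For the new one, C1-C5 is half changed at 53% of the stretch of the path in which the bonds change. For the old one, C1-C9 is half changed at 63% of that stretch.

I go on to the product end. What is left to look at is the same pair of distances from C1, and the energy where the stretch closes. There the calculation has it that 100% into the stretch of the path in which the bonds change, the electronic energy at B3LYP-D3(BJ)/def2-SVP in the gas phase stands at 41.6 kcal/mol above the minimum at the reactant end of the path; C1-C5 is 1.56 Å long (bond order 0.89), C1-C9 is 2.18 Å long (0.07).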